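Notes to self on `CC(N)[N:5]([NH2:4])[NH:8]C>>[H]/[N:4]=[N+:5](/[C@H](C)N)[N-:8]C.[H][H]`. Start with what the drawing shows. N5 is the middle nitrogen of a chain of three. It carries N4, which has two hydrogens, one of them H4. It carries N8, which has a methyl group and the hydrogen H8. Its third substituent is a carbon bearing a methyl group and an amino group. That carbon and its groups are the same on both sides of the arrow.

What has to happen to reach `[H]/[N:4]=[N+:5](\[N-:8]C)[C@H](C)N` and `[H][H]`? N4-H4 breaks, N8-H8 breaks, and H8-H4 forms, so the two hydrogens leave as one molecule. In the product as drawn, N5-N4 rises to a double bond, N5 has a formal positive charge and N8 a formal negative one. N8 keeps its methyl group and N4 keeps its other hydrogen. At the saddle point the reacting atoms H4, N4, N5, N8 and H8 form a ring of five atoms.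

The open questions for these notes: how high is the barrier at the level where the geometries were found, and what do the other levels give on those same geometries? How much does the number move from level to level?

Convention before any energy: barriers are counted from the minimum at the reactant end of the path; unless something else is named they are given in electronic energy, in the gas phase, at B3LYP-D3(BJ)/def2-SVP.

For the climb to the saddle point, the calculation gives the following: on the geometries optimised at B3LYP-D3(BJ)/def2-SVP, the saddle point's and those of the minima on both sides, the barrier in electronic energy above the minimum at the reactant end of the path in the gas phase comes to 57.5 kcal/mol at B3LYP-D3(BJ)/def2-SVP, 59.5 kcal/mol at B3LYP/def2-SVP, 66.7 kcal/mol at M06-2X/def2-TZVP and 64.8 kcal/mol at ωB97M-V/def2-TZVP.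

Now the energy of the step from end to end, same order of levels. The calculation gives a reaction energy of 23.6 kcal/mol in electronic energy between the minima at the two ends of the path at B3LYP-D3(BJ)/def2-SVP in the gas phase. Next to it stands a reaction energy of 23.5 kcal/mol in electronic energy between the minima at the two ends of the path at B3LYP/def2-SVP//B3LYP-D3(BJ)/def2-SVP in the gas phase. Then the calculation gives a reaction energy of 27.5 kcal/mol in electronic energy between the minima at the two ends of the path at M06-2X/def2-TZVP//B3LYP-D3(BJ)/def2-SVP in the gas phase. The fourth value is a reaction energy of 28.1 kcal/mol in electronic energy between the minima at the two ends of the path at ωB97M-V/def2-TZVP//B3LYP-D3(BJ)/def2-SVP in the gas phase.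

Finally the shifts in the barrier, each against the geometry's own level, so that I need no subtraction when I come back to this page. Set against B3LYP-D3(BJ)/def2-SVP, B3LYP/def2-SVP//B3LYP-D3(BJ)/def2-SVP raises the barrier, counted from the minimum at the reactant end of the path, by 2.0 kcal/mol, both in electronic energy in the gas phase. Set against B3LYP-D3(BJ)/def2-SVP, M06-2X/def2-TZVP//B3LYP-D3(BJ)/def2-SVP raises the barrier, counted from the minimum at the reactant end of the path, by 9.2 kcal/mol, both in electronic energy in the gas phase. Set against B3LYP-D3(BJ)/def2-SVP, ωB97M-V/def2-TZVP//B3LYP-D3(BJ)/def2-SVP raises the barrier, counted from the minimum at the reactant end of the path, by 7.3 kcal/mol, both in electronic energy in the gas phase.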